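`COC(=O)[N:4]=[N+:2]=[N-:5].C=CC[CH:3]=[CH2:1]>>C=CC[C@@H:3]1[N:5]=[N:2][N:4](C(=O)OC)[CH2:1]1`

`COC(=O)[N:4]=[N+:2]=[N-:5].COC[CH:3]=[CH2:1]>>COC[C@@H:3]1[N:5]=[N:2][N:4](C(=O)OC)[CH2:1]1`

The two reactions drawn here belong to one class: read from left to right, each is a 1,3-dipolar cycloaddition of an azide to an alkene.

Both reactions start from the same azide, a chain of three nitrogens, N4, N2 and N5, with N2 in the middle and a methyl ester group on N4. Both also use a terminal alkene, in which C1 is the bare methylene end and C3 is the carbon that carries one hydrogen and the varied group. Two bonds form, N4-C1 and N5-C3, in both the allyl member and the methoxymethyl member. No bond breaks outright as drawn. C1-C3 drops to a single bond, and N4-N2 drops to a single bond. The one change between the members is the group on C3, an atom that gains a bond to nitrogen. In the allyl member that group is a methylene carbon carrying a vinyl end, whose carbon-carbon double bond takes no part in the drawn change. In the methoxymethyl member it is a methylene carbon carrying a methoxy oxygen. Each product is a five-membered ring of N4, N2, N5, C3 and C1, with a double bond between N2 and N5. The ester stays on N4, and the varied group stays on C3.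

The barriers are given at B3LYP-D3(BJ)/def2-SVP, in the gas phase, all of them; the two barriers have the same kind of zero: the separated molecules; the geometries come from B3LYP-D3(BJ)/def2-SVP for both kinds of energy, the harmonic frequencies from the same level; two barriers that lie 1.0 kcal/mol or less apart count as too close to call; the free energies are for 298.15 K, each molecule taken as an ideal gas at 1 atm; from two separated molecules a barrier in free energy also counts the free motion that is lost when the two move as one at the saddle point, which the electronic energy leaves out.

In electronic energy one finds a barrier of 12.4 kcal/mol for the allyl member and of 13.4 kcal/mol for the methoxymethyl member; at 1.0 kcal/mol apart the two are too close to call.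

The barriers in free energy are 25.2 kcal/mol for the allyl member and 26.5 kcal/mol for the methoxymethyl member; between the two lies a gap of 1.3 kcal/mol, the allyl member being the lower.

The allyl member's barrier moves by +12.8 kcal/mol from electronic energy to free energy, the methoxymethyl member's by +13.1 kcal/mol: the gap (the methoxymethyl member's barrier less the allyl member's) goes from +1.0 kcal/mol to +1.3 kcal/mol and so moves by 0.3 kcal/mol.

Across 490 counted pairs of 505 reactions in this class, a single barrier moves by a median of 13.8 kcal/mol, the gap of a pair by a median of 0.5 kcal/mol, signs left aside; eight of ten gaps stay within 1.0 kcal/mol; where the gap is called in electronic energy, in 278 pairs, the order holds in free energy in 222, turns in none and is too close to call in 56; the count takes in this pair too.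

If a further pair of this class is in question, the gap in electronic energy stands for the gap in free energy, give or take 1.0 kcal/mol in eight cases of ten; a single barrier is another matter: its median move, 13.8 kcal/mol, is at least twice the gap's, 0.5 kcal/mol; these numbers leave aside how near the harmonic treatment comes to the truth.

This pair's gap moves by 0.3 kcal/mol, within the allowance of 1.0 kcal/mol; and an order that cannot be called in electronic energy is called in free energy: the lower barrier is the allyl member's.

How often such an estimate holds was counted on some computed cases of the class; for further cases it may hold less often.

The electronic barriers are better taken from ωB97M-V/def2-TZVP, which on the same geometries gives 19.9 kcal/mol for the allyl member and 20.5 kcal/mol for the methoxymethyl member.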